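The bonds that have to be made and broken carry their labels in `CCO[C@]1(C)C[C@H:1]2[CH:9]=[N:8][C@@H:3]1[N:5]=[N:2]2>>CCO[C@]1(C)C[CH:1]=[CH:9][N:8]=[CH:3]1.[N:2]#[N:5]`. The step drawn here, read from left to right, is a retro-Diels-Alder loss of dinitrogen from the bridged adduct of an azine and an alkene or allene. C1-N2 and N5-C3 break. No pair of atoms that stands apart on the reactant side is joined on the product side. The reactant is one bicyclic molecule of eight ring atoms, with two bridgehead carbons linked by three bridges of two atoms each. One bridge is a nitrogen-nitrogen double bond, one a carbon-nitrogen double bond, and one a saturated pair of carbons. C1 and C3 are the bridgeheads, and each carries one hydrogen. The ethoxy and methyl groups share the saturated carbon next to C3, and the other saturated carbon, a methylene group, stands next to C1. N2-N5 rises to a triple bond, and N2 and N5 make up dinitrogen, one of the two molecules on the product side. The other product is a six-membered ring with one nitrogen and two double bonds. C1-C9 rises to a double bond, C3-N8 rises to a double bond, and N8-C9 drops to a single bond. C1 and C3 are drawn as stereocentres in the reactant, and the carbon with the ethoxy group is the one stereocentre drawn in the ring product. The class is one in which one molecule becomes two; both reaction energies are differences between the separate, relaxed molecules of the two sides, product side less reactant side; the level is B3LYP-D3(BJ)/def2-SVP in the gas phase, for geometries and harmonic frequencies too; 298.15 K, every species an ideal gas at 1 atm. In electronic energy the reaction energy is -29.4 kcal/mol, in free energy -45.3 kcal/mol: this step's correction comes to -15.9 kcal/mol. One molecule ends as two, so vibration has turned into free motion: the entropy term alone comes to -13.2 kcal/mol; the rest of the correction, -2.7 kcal/mol, is zero-point energy and thermal enthalpy. Class aside, over 8,144 computed steps in which one molecule becomes two, none larger than 24 non-hydrogen atoms, the correction has a median of -15.1 kcal/mol, and four in five lie between -17.1 kcal/mol and -13.3 kcal/mol; a step of an unknown class can go by this: take 15.1 kcal/mol off its electronic reaction energy, give or take 2.0 kcal/mol. The margin is too narrow for some kinds of splitting, though, which take off about 18 kcal/mol. In this one class 538 steps are counted: median correction -15.3 kcal/mol, four fifths of them between -15.8 kcal/mol and -14.9 kcal/mol; this step lies under that range. With the class known, take 15.3 kcal/mol off a further step's electronic reaction energy to get the one in free energy, with a margin of 0.5 kcal/mol (how far that range reaches from its median); what the margin covers is the correction's spread, not the error of a reaction energy. For this step the coarser estimate is -44.5 kcal/mol, the computed value -45.3 kcal/mol: 0.8 kcal/mol away, inside the coarser rule's margin of 2.0 kcal/mol. The class's rule, worked likewise: -29.4 kcal/mol less 15.3 kcal/mol gives -44.7 kcal/mol, 0.6 kcal/mol from the computed -45.3 kcal/mol, outside the class's margin of 0.5 kcal/mol; of the two the class's rule lands nearer.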